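When this diene meets this aldehyde, four paths lie open: how high is the barrier on each, and which one has the lowest?

Let us draw the partners on the board. The diene is `C[C:5]1=[CH:9]C[CH:3]=[CH:6]1`, a five-membered ring. C5 carries the methyl group and is double-bonded to C9, C3 is double-bonded to C6, C5 and C6 are joined by a single bond, and the ring methylene carbon links C9 to C3. The aldehyde is `FC(F)[CH:1]=[O:8]`: C1 is double-bonded to O8 and carries the difluoromethyl group.

We write one outcome in full: `C[C:5]1=[CH:9]C[CH:3]=[CH:6]1.FC(F)[CH:1]=[O:8]>>C[C:5]1=[CH:6][C@@H:3]2C[C@H:9]1[O:8][C@@H:1]2C(F)F`. Here C3-C1 forms and C9-O8 forms. C5-C9 drops to a single bond, C3-C6 drops to a single bond, C1-O8 drops to a single bond, and C6-C5 rises to a double bond. That is the para pairing. Turn the aldehyde end for end and we have the meta pairing, in which C9-C1 forms and C3-O8 forms.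

Each pairing comes in an endo and an exo form, and the two forms differ in the configuration at C1. The endo para path ends at `CC1=C[C@@H]2C[C@H]1O[C@@H]2C(F)F`, the exo para path at `CC1=C[C@@H]2C[C@H]1O[C@H]2C(F)F`, the exo meta path at `CC1=C[C@@H]2C[C@H]1[C@@H](C(F)F)O2` and the endo meta path at `CC1=C[C@@H]2C[C@H]1[C@H](C(F)F)O2`. On all four, the reacting atoms form a ring of six atoms at the transition state.

So three questions go on the board. How far have the two new bonds come at each transition state? How high is each barrier, counted from the common start? And which of the two new bonds has come further on each path?

We need a yardstick for the bonds: the bond orders are of Wiberg's kind, in the IAO basis and the charges are IAO charges, at B3LYP-D3(BJ)/def2-SVP. Take the endo para path: the two forming bonds have made 42% of their change in bond order on average at the transition state of the endo para path, and the calculation finds a synchronicity of 0.77 at the transition state of the endo para path. Next, the two forming bonds have made 42% of their change in bond order on average at the transition state of the exo para path, alongside a synchronicity of 0.77 at the transition state of the exo para path. Turning to the other pairing, the two forming bonds have made 41% of their change in bond order on average at the transition state of the exo meta path, with a synchronicity of 0.71 at the transition state of the exo meta path. Then, the two forming bonds have made 41% of their change in bond order on average at the transition state of the endo meta path, and here we read a synchronicity of 0.74 at the transition state of the endo meta path.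

Now the heights. The level is ωB97M-V/def2-TZVP//B3LYP-D3(BJ)/def2-SVP in the gas phase, the energies are given in electronic energy and a barrier is counted from the separated molecules, unless something else is named. Across the four transition states, in rising order of the barrier in electronic energy above the separated molecules at ωB97M-V/def2-TZVP//B3LYP-D3(BJ)/def2-SVP in the gas phase: the endo meta path, 11.2 kcal/mol; the endo para path, 13.0 kcal/mol, and the exo meta path, 13.0 kcal/mol, about the same; the exo para path, 14.9 kcal/mol. These values span a range of 3.7 kcal/mol between the lowest and the highest value of the barrier in electronic energy above the separated molecules at ωB97M-V/def2-TZVP//B3LYP-D3(BJ)/def2-SVP in the gas phase in the series. Setting the two meta paths side by side, the barrier in electronic energy above the separated molecules at ωB97M-V/def2-TZVP//B3LYP-D3(BJ)/def2-SVP in the gas phase of the exo meta path lies 1.8 kcal/mol above that of the endo meta path, and the endo meta path is favoured over the exo meta path, of the paths computed. Between the two endo paths, the barrier in electronic energy above the separated molecules at ωB97M-V/def2-TZVP//B3LYP-D3(BJ)/def2-SVP in the gas phase of the endo meta path lies 1.8 kcal/mol below that of the endo para path. For the remaining comparison on our board, the barrier in electronic energy above the separated molecules at ωB97M-V/def2-TZVP//B3LYP-D3(BJ)/def2-SVP in the gas phase of the exo para path lies 3.7 kcal/mol above that of the endo meta path.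

What sets the four transition states apart? We begin with their place along each path: the transition state is central in all four paths. Which new bond has come further? For the para pairing, at the transition state of the endo para path, C9-O8 is less advanced than C3-C1, and at the transition state of the exo para path, C9-O8 is less advanced than C3-C1. For the meta pairing, at the transition state of the endo meta path, C3-O8 is less advanced than C9-C1, and C9-C1 is further along than C3-O8 at the transition state of the exo meta path.

How is charge spread over the reacting atoms? The diene termini carry -0.13 e on C3 at the transition state of the endo para path and -0.01 e on C9. The same two atoms carry -0.14 e on C3 at the transition state of the exo para path and -0.01 e on C9. In the meta pairing we find -0.14 e on C9 at the transition state of the endo meta path and 0.00 e on C3, and beside them -0.15 e on C9 at the transition state of the exo meta path and -0.01 e on C3. Across the two endo paths, O8 carries -0.47 e on O8 at the transition state of the endo para path and -0.48 e on O8 at the transition state of the endo meta path. Across the two exo paths, it carries -0.48 e on O8 at the transition state of the exo para path and -0.49 e on O8 at the transition state of the exo meta path.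

One last question: how do the four barriers read at the level of the geometries? We note a barrier of 8.7 kcal/mol in electronic energy above the separated molecules at B3LYP-D3(BJ)/def2-SVP in the gas phase on the endo para path. Beside it stands a barrier of 10.5 kcal/mol in electronic energy above the separated molecules at B3LYP-D3(BJ)/def2-SVP in the gas phase on the exo para path. Next comes a barrier of 8.7 kcal/mol in electronic energy above the separated molecules at B3LYP-D3(BJ)/def2-SVP in the gas phase on the exo meta path. Then comes a barrier of 6.5 kcal/mol in electronic energy above the separated molecules at B3LYP-D3(BJ)/def2-SVP in the gas phase on the endo meta path.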